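Bonds to be made and bonds to be reduced in order carry the labels of `[CH:9]#[N+:1][O-:3].c1coc([CH:8]=[O:5])n1>>c1coc([C@H:8]2[O:3][N:1]=[CH:9][O:5]2)n1`: C9-O5 and O3-C8 are made, C9-N1 and O5-C8 give up multiple-bond order, and no bond is broken outright. As drawn, from left to right, this step is a 1,3-dipolar cycloaddition of a nitrile oxide to a carbonyl group. In the nitrile oxide `[CH:9]#[N+:1][O-:3]`, C9 bears one hydrogen and is triply bonded to N1. N1 carries a formal positive charge, and O3, singly bonded to N1, carries a formal negative charge. The carbonyl partner `c1coc([CH:8]=[O:5])n1` is an oxazole ring, five-membered with one oxygen and one nitrogen, and a formyl group sits on the ring carbon between those two heteroatoms. C8 is the formyl carbon: it bears one hydrogen and the ring carbon and is doubly bonded to O5. The oxygen and nitrogen of the oxazole ring carry no labels and stand outside the list of changing bonds. C9-O5 links the carbon end of the nitrile oxide to the carbonyl oxygen, and O3-C8 links its oxygen end to the carbonyl carbon. C9-N1 drops to a double bond, and O5-C8 drops to a single bond. New in `c1coc([C@H:8]2[O:3][N:1]=[CH:9][O:5]2)n1` is a five-membered ring of C8, O3, N1, C9 and O5, with no formal charges. C9 now bears O5 as well as its hydrogen, and C8, drawn as a stereocentre, now bears two ring oxygens, its hydrogen and the oxazole ring. Barriers from the separated molecules, in electronic energy, in the gas phase, on geometries optimised at B3LYP-D3(BJ)/def2-SVP. Between M06-2X/def2-TZVP and ωB97M-V/def2-TZVP this step's barrier moves by -2.8 kcal/mol: from 18.0 kcal/mol to 15.2 kcal/mol. The 42 steps of its class computed alike show -3.3 kcal/mol in the median for that change, eight of ten between -3.6 kcal/mol and -2.8 kcal/mol: this step lies at the upper edge of that span. A next step of this class computed alike: its barrier at M06-2X/def2-TZVP plus the class's median, give or take 0.5 kcal/mol, is what to expect at ωB97M-V/def2-TZVP: it held in eight of ten or more of these steps. For this step too the sum came within the allowance: 14.7 kcal/mol, 0.5 kcal/mol from its barrier at ωB97M-V/def2-TZVP; taken as it is, the barrier at M06-2X/def2-TZVP misses that at ωB97M-V/def2-TZVP by 2.8 kcal/mol; this step is itself among the 42 steps counted.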